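Notes to self on a boron shift. As drawn, for the 4-nitrophenyl member: `C[B:6](c1ccc([N+](=O)[O-])cc1)[CH2:4][C:2]#[N:3]>>C[B:6](c1ccc([N+](=O)[O-])cc1)[N:3]=[C:2]=[CH2:4]`. B6 carries a methyl group, an aryl ring and a methylene end, C4, and C4 is tied to the cyano group, C2 and N3. B6-N3 forms and B6-C4 breaks. C4-C2 rises to a double bond, and C2-N3 is drawn triple on the left and double on the right. Boron moves from one end of the three-atom chain to the other, giving `C=C=NB(C)c1ccc([N+](=O)[O-])cc1`.

The partner, the 4-chlorophenyl member, starts from `C[B:6]([CH2:4][C:2]#[N:3])c1ccc(Cl)cc1`. The one change is the para group on the ring at B6: nitro in one member, chloro in the other. The ring is attached to a reacting atom, and the para group stands at the opposite end of that ring.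

The forecaster reasoned that the nitro group would withdraw strongly and the chloro group mildly. A strongly withdrawing ring should make boron more Lewis acidic, and N3 should then begin bonding to it earlier along the path. The forecaster expected the same ring to ease the departure of C4 from boron. Both effects should help the migration in the nitrophenyl member. The forecaster concluded that the nitrophenyl barrier would lie below the chlorophenyl one. The forecaster thought that the remote position would hold the size of the gap down.

What follows is electronic energy at ωB97M-V/def2-TZVP on geometries from B3LYP-D3(BJ)/def2-SVP in the gas phase, with each barrier counted from the reactant at its lowest located minimum, wherever nothing else is named. On the direction of the effect, the blind forecast that the 4-nitrophenyl member would have the lower barrier holds: the barrier in electronic energy above the reactant at its lowest located minimum at ωB97M-V/def2-TZVP//B3LYP-D3(BJ)/def2-SVP in the gas phase for the 4-nitrophenyl member, 25.0 kcal/mol, is lower than that for the 4-chlorophenyl member, 26.9 kcal/mol. The blind forecast of 1.5 kcal/mol for the gap by which the 4-nitrophenyl member would lie below the other, both barriers taken in electronic energy above the reactant at its lowest located minimum at ωB97M-V/def2-TZVP//B3LYP-D3(BJ)/def2-SVP in the gas phase, came out 0.4 kcal/mol too small, which counts as a hit. Written as a single difference across the pair, the barrier in electronic energy above the reactant at its lowest located minimum at ωB97M-V/def2-TZVP//B3LYP-D3(BJ)/def2-SVP in the gas phase of the 4-chlorophenyl member lies 1.9 kcal/mol above that of the 4-nitrophenyl member.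

Now the saddle points. The change sits on the ring at B6, and the two bonds at B6 are what I ask about, B6-N3 and then B6-C4. Bond orders are Wiberg bond orders in the IAO basis, at B3LYP-D3(BJ)/def2-SVP. Side by side, the two members are about the same in the mean share of their change in bond order that the two forming and breaking bonds have made, the share of its change in bond order that B6-N3 has made, the share of its change in bond order that B6-C4 has made and the synchronicity, all at the transition state. As for the place on the path, the transition state is central in both members.

The chloro member ends at `[CH2:4]=[C:2]=[N:3][B:6](C)c1ccc(Cl)cc1`, with B6 now on N3 and C4 a bare methylene end. The reaction energy in electronic energy between the reactant and the product, each at its lowest located minimum at ωB97M-V/def2-TZVP//B3LYP-D3(BJ)/def2-SVP in the gas phase for the 4-chlorophenyl member, -0.6 kcal/mol, is higher than that for the 4-nitrophenyl member, -1.8 kcal/mol. Keep beside all this a second pair of barriers: the barrier in electronic energy above the reactant at its lowest located minimum at B3LYP-D3(BJ)/def2-SVP in the gas phase for the 4-nitrophenyl member, 25.4 kcal/mol, is lower than that for the 4-chlorophenyl member, 27.7 kcal/mol.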